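The bonds to make and break go by the atom labels of the drawn reaction: `C/[CH:5]=[CH:8]\O.N[NH:1][CH3:6]>>C[CH:5]([C@@H:8](O)[NH:1]N)[CH3:6]`. What changes in this step is this: a carbon-carbon bond forms, a carbon-nitrogen bond forms, a carbon-nitrogen bond breaks and a carbon-carbon double bond becomes a single bond; the class of this step holds steps that start from two molecules, taken from a public data set and computed anew, that share one pattern of such changes with it. For the class it counts which bonds change and which of them share an atom, nothing else in the molecules; no member has more than 10 non-hydrogen atoms.

Two new bonds have to be made, C6-C5 and N1-C8, and C6-N1 has to be broken. One molecule is a small enol, `C/[CH:5]=[CH:8]\O`. Its double bond runs between C5 and C8: C5 carries a methyl group and a hydrogen, C8 carries a hydroxyl group and a hydrogen, and the methyl and the hydroxyl are drawn on the same side of that double bond. The other molecule is methylhydrazine, `[CH3:6][NH:1]N`. Its N1 carries the methyl carbon C6, one hydrogen and an amino group. C8-C5 drops to a single bond. At the saddle point the reacting atoms C5, C6, N1 and C8 form a ring of four atoms. In the product, C5 bears two methyl groups, one of them C6, along with a hydrogen and C8. C8 bears the hydroxyl group, a hydrogen, C5 and N1, and it is a stereocentre as drawn. N1 now bears C8, a hydrogen and the amino group.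

Geometries from B3LYP-D3(BJ)/def2-SVP; on them electronic energies in the gas phase, barriers from the separated molecules. This step's barrier reads 79.4 kcal/mol at M06-2X/def2-TZVP and 79.0 kcal/mol at ωB97M-V/def2-TZVP, a move by -0.4 kcal/mol. Of its class 217 steps are computed alike: for them that move has a median of -0.9 kcal/mol, and eight of ten lie between -2.0 kcal/mol and +0.2 kcal/mol: this step lies inside that span. The class's median move, -0.9 kcal/mol, is smaller than the allowance, so it is the allowance that counts; for a next step of this class computed alike, add the class's median to its barrier at M06-2X/def2-TZVP and allow 1.1 kcal/mol either way for the barrier at ωB97M-V/def2-TZVP: the sum lay that near in eight of ten or more of the steps counted. With nothing added this step's barriers at M06-2X/def2-TZVP and at ωB97M-V/def2-TZVP lie 0.4 kcal/mol apart; once the median is added the distance is 0.5 kcal/mol (the sum: 78.5 kcal/mol): within the allowance; for this one step adding the median widens the miss. This step is itself among the 217 steps counted.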